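Exam question: trace the step `COC(=O)[C:4]1=[CH:5][C@@H:7]2[C@@H](CC#N)C[C@H:1]1[O:9][C:6]2=O>>COC(=O)[C:4]1=[CH:1]C[C@H](CC#N)[CH:7]=[CH:5]1.O=[C:6]=[O:9]` along its path and state its barrier.

The ester group sits on C4, an alkene carbon double-bonded to C5 and single-bonded to C1. C1 also carries O9, the ring oxygen, and O9 is bonded to C6, the carbonyl carbon of the bridge. C6 is bonded in turn to C7, which is also bonded to C5. The cyanomethyl group stands on the ring carbon next to C7, and a methylene group links that carbon to C1. The carbon ring has six members, and a bridge of two atoms spans it.

As drawn, two bonds break, C7-C6 and C1-O9, and O9, C6 and the carbonyl oxygen leave as carbon dioxide. In that molecule O9-C6 rises to a double bond. In the remaining ring, C4-C1 and C7-C5 rise to double bonds, and C5-C4 drops to a single bond. The step drawn here, read from left to right, is a retro-Diels-Alder loss of carbon dioxide from the bicyclic adduct of a 2-pyrone and an alkene.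

Two matters stay open: the place of the transition state on the path, and the sequence in which C7-C6 and C1-O9 change. In what comes, energies are given in electronic energy at B3LYP-D3(BJ)/def2-SVP in the gas phase, unless something else is named, and a barrier is counted from the minimum at the reactant end of the path, and the bond orders are of Wiberg's kind, in the IAO basis.

The atoms to watch along the path are C1, O9, C7 and C6. At 3% of the stretch of the path in which the bonds change the electronic energy at B3LYP-D3(BJ)/def2-SVP in the gas phase is 8.1 kcal/mol above the minimum at the reactant end of the path, with C7-C6 at 1.54 Å (bond order 0.91), C1-O9 at 1.62 Å (0.81).

Where does the transition state for the breaking of C7-C6 and C1-O9 lie? The transition state lies at 52% of the stretch of the path in which the bonds change. How high is the barrier to breaking C7-C6 and C1-O9? The calculation gives a barrier of 31.0 kcal/mol in electronic energy above the minimum at the reactant end of the path at B3LYP-D3(BJ)/def2-SVP in the gas phase. Beside it stands a barrier of 37.4 kcal/mol in electronic energy above the minimum at the reactant end of the path at ωB97M-V/def2-TZVP//B3LYP-D3(BJ)/def2-SVP in the gas phase.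

Which of the two breaking bonds, C7-C6 or C1-O9, has come further at the transition state? C1-O9 is further along than C7-C6 at the transition state. How far have the bond changes at C1, O9, C7 and C6 come on average at the transition state? Judged by how far the bond changes have come at the transition state, 55% on average (under 40% early, over 60% late), the transition state is central; the per cent of the stretch says where it lies on the way, which is another measure.

Do C7-C6 and C1-O9 change together or one after the other? Along the path C1-O9 changes before C7-C6. C1-O9 reaches half of its change at 39% of the stretch of the path in which the bonds change, and C7-C6 reaches half of its change at 58% of that stretch. The path runs in one stage.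

Past the barrier, C1, O9, C7 and C6 are again the atoms to watch. At 96% of the stretch of the path in which the bonds change the electronic energy at B3LYP-D3(BJ)/def2-SVP in the gas phase is 11.7 kcal/mol above the minimum at the reactant end of the path, with C7-C6 at 2.36 Å (bond order 0.09), C1-O9 at 2.46 Å (0.03). At 96% of that stretch the path is not yet at its end: the energy there lies 20.4 kcal/mol above the minimum at the product end of the path. The step has a -8.7 kcal/mol reaction energy in electronic energy between the minima at the two ends of the path at B3LYP-D3(BJ)/def2-SVP in the gas phase.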